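`COC(=O)[C:1]1=[CH:4][C@@H:2]2[C@@](C)(OC)C[C@H:9]1[O:5][C:7]2=O`

Start with the ring. C1 carries a methyl ester group and is double-bonded to C4. C2 and C9 are the bridgeheads of a six-membered carbon ring. The ring carbon beside C2 carries a methyl group and a methoxy group, and a methylene group links that carbon to C9. The bridge runs from C9 through the oxygen O5 to the carbonyl carbon C7, which is bound to C2.

The reaction as drawn is `COC(=O)[C:1]1=[CH:4][C@@H:2]2[C@@](C)(OC)C[C@H:9]1[O:5][C:7]2=O>>COC(=O)[C:1]1=[CH:9]C[C@](C)(OC)[CH:2]=[CH:4]1.O=[C:7]=[O:5]`. As drawn, from left to right, this step is a retro-Diels-Alder loss of carbon dioxide from the bicyclic adduct of a 2-pyrone and an alkene. Two bonds break, C2-C7 and C9-O5. C2-C4 rises to a double bond, C1-C9 rises to a double bond, C4-C1 drops to a single bond, and O5-C7 gains double-bond character. The bridge leaves as carbon dioxide.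

From these structures the forecaster expected a barrier set mainly by the cost of stretching two strong single bonds before the pi bonds of carbon dioxide and the diene had formed. The forecaster reasoned that the ester group on C1 should help by stabilizing the developing diene. The forecaster also reasoned that two sigma bonds would be traded for one new carbon-carbon pi bond and the second strong carbon-oxygen pi bond of carbon dioxide. It expected the step to run downhill in electronic energy once the bicycle had opened.

The level is ωB97M-V/def2-TZVP//B3LYP-D3(BJ)/def2-SVP in the gas phase and the energies are given in electronic energy, unless something else is named; a barrier is counted from the reactant at its lowest located minimum. The calculation gives a 37.9 kcal/mol barrier in electronic energy above the reactant at its lowest located minimum at ωB97M-V/def2-TZVP//B3LYP-D3(BJ)/def2-SVP in the gas phase. Concerning the barrier, the blind forecast of 32.0 kcal/mol for the barrier in electronic energy above the reactant at its lowest located minimum at ωB97M-V/def2-TZVP//B3LYP-D3(BJ)/def2-SVP in the gas phase was 5.9 kcal/mol too low.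

That figure is the bare electronic energy, and a chemist planning a reaction will want the other kinds beside it. Zero-point energy is the vibrational energy that a molecule keeps even at absolute zero. With that term included, the climb stands at a 35.2 kcal/mol barrier in electronic energy with zero-point energy above the reactant at its lowest located minimum at ωB97M-V/def2-TZVP//B3LYP-D3(BJ)/def2-SVP in the gas phase. Enthalpy comes to a 35.6 kcal/mol barrier in enthalpy above the reactant at its lowest located minimum at ωB97M-V/def2-TZVP//B3LYP-D3(BJ)/def2-SVP in the gas phase. The free energy entry reads as a 34.9 kcal/mol barrier in free energy (harmonic, 1 atm) above the reactant at its lowest located minimum at ωB97M-V/def2-TZVP//B3LYP-D3(BJ)/def2-SVP in the gas phase. The treatment of the low modes brings in a 34.9 kcal/mol barrier in free energy (low modes after Grimme, 1 atm) above the reactant at its lowest located minimum at ωB97M-V/def2-TZVP//B3LYP-D3(BJ)/def2-SVP in the gas phase. The standard state is the last choice on this list, and it gives a 34.9 kcal/mol barrier in free energy (harmonic, 1 M) above the reactant at its lowest located minimum at ωB97M-V/def2-TZVP//B3LYP-D3(BJ)/def2-SVP in the gas phase and a 34.9 kcal/mol barrier in free energy (low modes after Grimme, 1 M) above the reactant at its lowest located minimum at ωB97M-V/def2-TZVP//B3LYP-D3(BJ)/def2-SVP in the gas phase.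

The count can also start somewhere else. The minimum at the reactant end of the path is a starting point of its own, and from there the calculation has a 37.6 kcal/mol barrier in electronic energy above the minimum at the reactant end of the path at ωB97M-V/def2-TZVP//B3LYP-D3(BJ)/def2-SVP in the gas phase.

Now to where the step leads. The two sides differ by a reaction energy of -0.7 kcal/mol in electronic energy between the separate, relaxed molecules of the two sides at ωB97M-V/def2-TZVP//B3LYP-D3(BJ)/def2-SVP in the gas phase. The blind forecast of -15.0 kcal/mol for the reaction energy in electronic energy between the separate, relaxed molecules of the two sides at ωB97M-V/def2-TZVP//B3LYP-D3(BJ)/def2-SVP in the gas phase was 14.3 kcal/mol too low. The path itself shows a reaction energy of -5.6 kcal/mol in electronic energy between the minima at the two ends of the path at ωB97M-V/def2-TZVP//B3LYP-D3(BJ)/def2-SVP in the gas phase. The same two minima also show a reaction energy of -8.1 kcal/mol in electronic energy between the minima at the two ends of the path at B3LYP-D3(BJ)/def2-SVP in the gas phase.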